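In `[H]/N=[C:3]1\[O:6][CH2:9][C@@H:4]1O>>[O:6]=[CH2:9].N=[C:3]=[CH:4]O`, C4-C9 and O6-C3 have to break. The bonds that change in this step: a carbon-carbon bond breaks, a carbon-oxygen bond breaks, a carbon-carbon single bond becomes a double bond and a carbon-oxygen single bond becomes a double bond; the members of its class, steps that start from one molecule, drawn from two public data sets and recomputed here, share this pattern. Of a structure only the changing bonds, and which of them have an atom in common, decide on membership; 9 non-hydrogen atoms is the largest member's size.

The starting molecule is built on a four-membered ring of one oxygen and three carbons, joined in the order C3, O6, C9, C4 and back to C3. C3 carries the imine: a double bond out of the ring to a nitrogen, and that nitrogen bears one hydrogen. O6 is the ring oxygen, bonded to C3 and C9. C9 is a methylene, bonded to O6 and C4. C4 bears a hydroxyl group and one hydrogen, and it is the one stereocentre as drawn. The two bonds that break have no atom in common, so the ring comes apart into two fragments, with O6 and C9 in one and C3 and C4 in the other. At the saddle point the reacting atoms C3, O6, C9 and C4 form a ring of four atoms. C9-O6 rises to a double bond, which makes the first product formaldehyde. C4-C3 rises to a double bond, which makes the second product a ketenimine: C3 now bears two double bonds, one to nitrogen and one to C4, and C4 is no longer a stereocentre.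

One level throughout, B3LYP-D3(BJ)/def2-SVP, gas phase, geometries and harmonic frequencies included; in this class one molecule passes through the saddle point; each barrier is taken from the minimum at the reactant end of the path. A barrier with zero-point energy is the electronic barrier plus the change in the energy that vibrations retain at absolute zero. This step's barrier: 58.0 kcal/mol in electronic energy, 54.4 kcal/mol with zero-point energy; the correction is -3.6 kcal/mol. The class is counted over 90 steps: their median correction is -3.1 kcal/mol, and four in five of them fall between -4.0 kcal/mol and -2.4 kcal/mol; the step told here lies inside that range. A margin of 0.9 kcal/mol around the electronic barrier less 3.1 kcal/mol took in at least four in five of these steps: keep it for a further step. The rule's answer for this step is 54.9 kcal/mol, the calculated barrier 54.4 kcal/mol; they part by 0.5 kcal/mol: inside the margin. This step's electronic barrier is better taken from ωB97M-V/def2-TZVP, which on the same geometries gives 65.4 kcal/mol.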